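Bonds to make and break, with the labels of `O=[C:6]=[CH2:5].COC(=O)OC[CH:3]=[O:4]>>COC(=O)OC[C@@H:3]1[CH2:5][C:6](=O)[O:4]1`: C5-C3 and C6-O4 form, and no bond is cut outright. The step drawn here, read from left to right, is a [2+2] cycloaddition of a ketene with a carbonyl compound to a beta-lactone.

Now the partners, one at a time. The ketene `O=[C:6]=[CH2:5]` carries no substituent. C5 is a methylene end with two hydrogens, double-bonded to C6, and C6 is double-bonded in turn to an unlabelled oxygen. The aldehyde `COC(=O)OC[CH:3]=[O:4]` has its reacting pair in C3 and O4, joined by a double bond. C3 bears one hydrogen and a methylene carbon. That methylene carbon holds the oxygen of a methyl carbonate group, so the chain runs on through that oxygen to a carbonyl carbon, then a second oxygen, then a methyl group. All of this chain is drawn the same on both sides of the arrow.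

Now the pairing of atoms. C5, the methylene end of the ketene, attaches to C3, the aldehyde carbon. C6, the ketene carbonyl carbon, attaches to O4, the aldehyde oxygen. Both of the reacting double bonds give way: C5-C6 drops to a single bond, and C3-O4 drops to a single bond.

What is new in `COC(=O)OC[C@@H:3]1[CH2:5][C:6](=O)[O:4]1` is a four-membered ring of C3, C5, C6 and O4. C3 is now a stereocentre, bearing its hydrogen, the carbonate side chain, C5 and O4. C5 is a ring methylene, and C6 bears O4 and its unlabelled carbonyl oxygen.

Geometries from B3LYP-D3(BJ)/def2-SVP; on them electronic energies in the gas phase, barriers from the separated molecules. This step's barrier is 21.1 kcal/mol at B3LYP-D3(BJ)/def2-SVP and 25.8 kcal/mol at ωB97M-V/def2-TZVP: it moves by +4.7 kcal/mol. The 357 steps of its class computed alike show +4.8 kcal/mol in the median for that change, eight of ten between +3.5 kcal/mol and +6.6 kcal/mol: this step lies inside that span. In eight of ten or more of these steps the class's median, added to the barrier at B3LYP-D3(BJ)/def2-SVP, gave the barrier at ωB97M-V/def2-TZVP to within 1.8 kcal/mol: on a next step of the class computed alike allow for that much. For this step too the sum came within the allowance: 25.9 kcal/mol, 0.1 kcal/mol from its barrier at ωB97M-V/def2-TZVP.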